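`Nc1n[nH:5][cH:8][cH:4]1`

Question: for the shift of H4 from C4 to C8 in `Nc1n[nH:5][cH:8][cH:4]1`, giving `NC1=[C+:4][CH2:8][NH:5][N-]1`, what would one forecast from the structures alone, and what does the calculation give?

On seeing the structures, the forecaster thought of a hydrogen shift between two neighbouring carbon atoms of a five-membered ring. As drawn, C4-H4 breaks and C8-H4 forms, and nothing else changes in connectivity. C8 already carries one hydrogen and ends with two. C4 is drawn with a positive formal charge in the product, and a ring nitrogen is drawn with a negative one. The three reacting atoms C4, H4 and C8 form a three-membered ring at the transition state.

The forecaster reasoned that the product should give up the cyclic delocalisation of the starting ring. It reasoned further that separated charges in a small neutral molecule would be very costly without a surrounding medium. The forecaster concluded that the product should lie high above the reactant, so the transition state was expected to look like the product and to come late. The forecaster pictured H4 bridging the two carbon atoms, with both partial bonds expected to be stretched beyond their normal lengths. Since the step was expected to cost so much energy, the hydrogen should already lean toward C8, and the forming bond was guessed to be the shorter of the two. For the barrier, the forecaster argued that the loss of delocalisation and the charge separation should dominate, and that the amino group could trim the cost only slightly.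

Now the geometry of the saddle point. The starting structure has C4-H4 at 1.09 Å at the reactant end of the path. At the saddle point the calculation gives 1.17 Å for C8-H4 and 1.61 Å for C4-H4 at the transition state, and the path ends with C8-H4 at 1.11 Å at the product end of the path.

For the bonding a convention is needed: by bond order is meant the Wiberg bond order in the IAO basis, by charge the IAO charge, at B3LYP-D3(BJ)/def2-SVP. The calculation then gives a bond order of 0.70 for C8-H4 at the transition state and a bond order of 0.21 for C4-H4. On progress, on average the two forming and breaking bonds stand at 79% of their change in bond order. As for the course of the change, along the path the bonds change in one stage.

For the energies, the level is ωB97M-V/def2-TZVP//B3LYP-D3(BJ)/def2-SVP in the gas phase and the energies are given in electronic energy, unless something else is named; a barrier is counted from the minimum at the reactant end of the path. The calculation gives a 78.2 kcal/mol barrier in electronic energy above the minimum at the reactant end of the path at ωB97M-V/def2-TZVP//B3LYP-D3(BJ)/def2-SVP in the gas phase. For the step as a whole it gives a reaction energy of 76.6 kcal/mol in electronic energy between the minima at the two ends of the path at ωB97M-V/def2-TZVP//B3LYP-D3(BJ)/def2-SVP in the gas phase.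

The verdicts follow item by item. On the forming bond, the blind forecast of 1.30 Å for C8-H4 at the transition state came out 0.13 Å too long, which counts as a hit. On the breaking bond, the forecast of 1.40 Å for C4-H4 came out 0.21 Å too short. On the position of the saddle point, the blind forecast that the transition state would be late holds: the transition state is late. On the height of the climb, the blind forecast of 78.0 kcal/mol for the barrier in electronic energy above the minimum at the reactant end of the path at ωB97M-V/def2-TZVP//B3LYP-D3(BJ)/def2-SVP in the gas phase came out 0.2 kcal/mol too low, which counts as a hit.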